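The forecaster saw the drawn structures and the bonds that change, and it saw no number from the calculation. Its starting point was this reaction: `[Cl:9][C:6][Cl:3].COC(=O)OC(C)(C)[C:2]#[CH:1]>>COC(=O)OC(C)(C)[C:2]1=[CH:1][C@@:6]1([Cl:9])[Cl:3]`.

As drawn, from left to right, this step is an addition of a singlet carbene to an alkyne (a cyclopropene forms).

Partner A is `[Cl:9][C:6][Cl:3]`, which bears Cl3, C6 and Cl9, and partner B is `[CH:1]#[C:2]C(C)(C)OC(=O)OC`, which bears C1 and C2.

What can be read off these drawings? C6 carries Cl3 and Cl9 and no other atom. C1 is the outer end of the triple bond and bears the hydrogen. C2 is the inner end and bears a quaternary carbon with two methyl groups and the oxygen of a methyl carbonate. Two new bonds form, C6-C1 and C6-C2. The product holds a three-membered ring with a double bond in it, and both chlorine atoms sit on the saturated ring carbon.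

How high should the barrier be? The forecaster reasoned that the carbene would act as a reactive electrophile. It reasoned that a triple bond would hold its pi electrons tightly, and it judged that the oxygen-bearing group would withdraw electrons only mildly. A real barrier should remain, kept down by the reactive carbene.

Which end of the triple bond should the carbene reach? The forecaster reasoned that the tertiary group on C2 would hinder approach at that carbon. It expected the closer contact at C1 and a longer bond at C2, still largely unformed.

What should the saddle point look like? The forecaster reasoned that a strongly exothermic addition should reach its transition state early. It pictured long forming bonds and a ring still open.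

Now the calculation takes over, and the height of the barrier is the first question. All energies rest on one convention: unless something else is named, an energy here is an electronic energy at ωB97M-V/def2-TZVP on geometries from B3LYP-D3(BJ)/def2-SVP in the gas phase and a barrier is counted from the separated molecules. The calculation arrives at a barrier that comes to 3.0 kcal/mol in electronic energy above the separated molecules at ωB97M-V/def2-TZVP//B3LYP-D3(BJ)/def2-SVP in the gas phase. The blind forecast of 9.0 kcal/mol for the barrier in electronic energy above the separated molecules at ωB97M-V/def2-TZVP//B3LYP-D3(BJ)/def2-SVP in the gas phase came out 6.0 kcal/mol too high.

What lies beyond the saddle point? The step as a whole comes to a reaction energy of -69.2 kcal/mol in electronic energy between the separate, relaxed molecules of the two sides at ωB97M-V/def2-TZVP//B3LYP-D3(BJ)/def2-SVP in the gas phase.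

How is the energy at the saddle point shared out? Each partner pays for the shape it takes there, and the electronic distortion energy of partner B at B3LYP-D3(BJ)/def2-SVP in the gas phase, 3.3 kcal/mol, is larger than that of partner A, 0.3 kcal/mol. Set against this cost stands an electronic interaction energy of -5.5 kcal/mol between the two distorted partners at the transition state at B3LYP-D3(BJ)/def2-SVP in the gas phase.

Which pair of frontier orbitals stands closest in energy? Between the two partners, the gap from the HOMO of partner A to the LUMO of partner B at B3LYP-D3(BJ)/def2-SVP, 7.6 eV, is larger than the gap from the HOMO of partner B to the LUMO of partner A at B3LYP-D3(BJ)/def2-SVP, 4.0 eV.

Where does the carbene stand at the saddle point? This structure is a true saddle point, with a single imaginary frequency of 218i cm-1. On the side of the terminal carbon, the optimised geometry has a C6-C1 distance of 2.61 Å at the transition state. The forecast of 2.15 Å for C6-C1 came out 0.46 Å too short. On the side of the substituted carbon, the same geometry has a C6-C2 distance of 2.18 Å. The forecast of 2.55 Å for C6-C2 came out 0.37 Å too long. The closed ring has a C6-C1 distance of 1.45 Å at the product end of the path and a C6-C2 distance of 1.46 Å.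

How far have the bonds come by the saddle point? Bond orders are Wiberg bond orders in the IAO basis and charges are IAO charges, at B3LYP-D3(BJ)/def2-SVP. For the two new bonds, the bond order of C6-C1 at the transition state, 0.25, and that of C6-C2, 0.27, are about the same. Between the alkyne carbons the structure shows a C1-C2 bond order of 2.60 at the transition state. The two bonds to chlorine show a Cl9-C6 bond order of 1.20 and a C6-Cl3 bond order of 1.21. Along the path the bonds change in one stage. Measured against the whole path, the two forming bonds have made 24% of their change in bond order on average at the transition state. The blind forecast that the transition state would be early holds: this is an early transition state.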